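`c1cc(-c2[nH]c3c(n2)[n:1]cc(-c2ccc(cc2)F)c3)ccc1OC.[CH3:5][Br:8]`

Two bonds are at stake in this step, N1-C5 and C5-Br8: `c1cc(-c2[nH]c3c(n2)[n:1]cc(-c2ccc(cc2)F)c3)ccc1OC.[CH3:5][Br:8]>>c1[n+:1](c2nc([nH]c2cc1-c1ccc(F)cc1)-c1ccc(OC)cc1)[CH3:5].[Br-:8]`

N1-C5 forms and C5-Br8 breaks. In the product, N1 carries a positive formal charge and Br8 stands alone as bromide. The change drawn is a halide displacement at carbon by the ring nitrogen of a pyridine-type heteroarene.

What sits on the reacting atoms? In the substrate, N1 is a ring atom with two carbon neighbours. One is a ring-fusion carbon that also bears a nitrogen of the five-membered ring. The other carries one hydrogen and lies next to the carbon bearing the fluorophenyl group. C5 bears three hydrogens and Br8. No bond to the other two ring nitrogens changes.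

What are the two distances at C5 in the drawn molecules? The bromomethane has C5-Br8 measuring 1.94 Å at the reactant end. The calculation gives the product an N1-C5 distance of 1.49 Å at the path's product end.

And between those two pictures, at the saddle point? The optimised structure has 1.90 Å for N1-C5 and 2.51 Å for C5-Br8 at the saddle.

How much of each bond exists in that structure? For this question, bond orders (Wiberg) and charges are those of GFN2-xTB. The saddle point has a bond order of 0.43 for N1-C5 at the saddle, beside a bond order of 0.49 for C5-Br8.

Which partner gives electrons to the other? In the computed structure, the substrate has given up charge at the transition state, and the bromomethane has taken up charge at the saddle point.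

One question remains: how high is this step?

The energies and coordinates are those of a neural network potential, OrbMol v2. For the height, gas-phase free energy (298 K, 1 atm, Grimme's treatment of low modes) is meant, counted from the separate molecules, where nothing else is named. The step carries a barrier of 36.7 kcal/mol. The path started from a single initial conformer. The potential mimics ωB97M-V/def2-TZVPD.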